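At the reactant end two separate molecules lie side by side: `C/[CH:4]=[N+:3](/C)[O-:7]` and `FC(F)(F)[C:8]#[CH:1]`. In the one, C4 is doubly bonded to N3, and N3 carries a formal positive charge, a methyl group and the negatively charged O7. In the other, C1 and C8 share a triple bond; C1 bears a hydrogen and C8 the trifluoromethyl group.

The product is `C[C@H:4]1[N:3](C)[O:7][C:8](C(F)(F)F)=[CH:1]1`. Reading it against the two starting molecules tells which bonds must change. C4-C1 forms and O7-C8 forms, and so a ring closes. In the drawn structures C4-N3 drops to a single bond, and the triple bond between C1 and C8 becomes a double bond inside the new ring. The ring of the drawn product counts five members: C4, N3, O7, C8 and C1.

Several things are open. Where along the path does the energy reach its top, and how high is that top? How far have the two new bonds come at that place? Does the path hold a resting place between its two ends?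

Two conventions are needed to follow the path. For the bonds, by bond order is meant the Wiberg bond order in the IAO basis, by charge the IAO charge. For the energies, energies are given in electronic energy at B3LYP-D3(BJ)/def2-SVP in the gas phase, unless something else is named, and a barrier is counted from the complex of the two partners.

The thing to look at on the way up is the pair of gaps between the two molecules, from C4 to C1 and from O7 to C8. In the calculation, 25% into the stretch of the path in which the bonds change, the electronic energy at B3LYP-D3(BJ)/def2-SVP in the gas phase stands at 9.1 kcal/mol above the complex of the two partners; C4-C1 is 2.44 Å long (bond order 0.16), O7-C8 is 2.24 Å long (0.17).

Where does the top lie? According to the computed path, the transition state lies at 40% of the stretch of the path in which the bonds change. The same two gaps are worth reading there as well: 40% into the stretch of the path in which the bonds change, the electronic energy at B3LYP-D3(BJ)/def2-SVP in the gas phase stands at 11.2 kcal/mol above the complex of the two partners; C4-C1 is 2.23 Å long (bond order 0.32), O7-C8 is 2.10 Å long (0.30). As for the character of this saddle point, judged by how far the bond changes have come, the transition state is early.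

How high is the top, then? Along the path itself the calculation finds a barrier in electronic energy above the complex of the two partners at B3LYP-D3(BJ)/def2-SVP in the gas phase that comes to 11.2 kcal/mol. On the same geometries, a second method yields a barrier in electronic energy above the complex of the two partners at ωB97M-V/def2-TZVP//B3LYP-D3(BJ)/def2-SVP in the gas phase that comes to 13.7 kcal/mol.

How far along does each of the two new bonds reach the middle of its change? On the carbon side, C4-C1 is half changed at 52% of the stretch of the path in which the bonds change. On the oxygen side, O7-C8 is half changed at 59% of that stretch.

Is there a resting place on the way? On this question, the path runs in one stage.

What remains is the product end, where the ring of the drawn product is to be compared with the two distances and their bond orders. There, 98% into the stretch of the path in which the bonds change, the electronic energy at B3LYP-D3(BJ)/def2-SVP in the gas phase stands at 33.9 kcal/mol below the complex of the two partners; C4-C1 is 1.58 Å long (bond order 0.95), O7-C8 is 1.45 Å long (0.97).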